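The bonds to be made and broken can be read straight from the reaction as drawn, `Fc1cc(F)cc([CH2:3][OH:1])c1.C[C:2](C(F)(F)F)=[O:8]>>Fc1cc(F)cc([CH:3]=[O:1])c1.C[C@@H:2](C(F)(F)F)[OH:8]`. H3-C2 and H1-O8 form; H3-C3 and O1-H1 break. Everything else in the step is bookkeeping at two carbons and two oxygens.

Start with the alcohol, `[OH:1][CH2:3]c1cc(F)cc(F)c1`. C3 is its benzylic carbon: it carries O1, the benzene ring and two hydrogens, one of which is H3. O1 carries H1. The ring also has two fluorines, meta to each other and each meta to the carbon that holds the alcohol arm.

The partner is the ketone `C[C:2](=[O:8])C(F)(F)F`. C2 is its carbonyl carbon, double-bonded to O8, with a methyl group on one side and a trifluoromethyl group on the other.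

To a synthetic chemist this is a redox exchange, and nothing else appears in the equation: the alcohol gives up two hydrogens and the ketone takes them up. H3 leaves C3 and ends on C2, while H1 leaves O1 and ends on O8. C3-O1 rises to a double bond, and the alcohol becomes the aldehyde `[O:1]=[CH:3]c1cc(F)cc(F)c1`. C2-O8 drops to a single bond, and the ketone becomes the secondary alcohol `C[C@H:2]([OH:8])C(F)(F)F`. C3 keeps its other hydrogen, which is the aldehyde hydrogen of the product. C2 ends with four different groups on it, namely the methyl group, the trifluoromethyl group, the former H3 and O8, and the product is drawn as one mirror-image form. The fluorines, the ring and both groups on C2 keep their bonds throughout. All six bond changes belong to the same step, with one saddle point between the two pairs of molecules. How high is that saddle point?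

Energies are electronic, at B3LYP-D3(BJ)/def2-SVP; the barrier is counted from the complex of the two partners; each number in a solvent rests on single points at the gas-phase geometries and is set against the gas phase; 0.5 kcal/mol or less counts as about the same. For this hydrogen exchange the calculation finds a barrier of 26.6 kcal/mol in the gas phase. In acetonitrile the conductor-like model raises the barrier by 0.4 kcal/mol and SMD leaves it unchanged to the tenth of a kcal/mol: both count as about the same as in the gas phase. In toluene the conductor-like model raises the barrier by 0.3 kcal/mol and SMD lowers it by 0.3 kcal/mol: both count as about the same as in the gas phase. Acetonitrile and toluene leave the barrier about where the other does, 0.1 kcal/mol apart, both in the conductor-like model. Charges are IAO charges. The named atoms as drawn are C2, O8, C3, O1, H3 and H1, and at them H3-C2 and H1-O8 form, H3-C3 and O1-H1 break, C3-O1 rises to a double bond and C2-O8 drops to a single bond. Signs aside, the named atoms bear about as much charge at the transition state as at the reactant end of the path. Take 100 steps computed alike whose named atoms bear about as much charge, signs aside, at the transition state: acetonitrile in the conductor-like model lowers the barrier in 47 of them, leaves it about the same in 35 and raises it in 18; this step is among the 35 with about the same barrier; in SMD acetonitrile leaves this step's barrier about the same.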